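On seeing `[CH2:6]=[CH:1]CC(C)[N:3](O)[OH:7]` next to `CC1CCC[N+]1([O-])O`, the forecaster thought of a single cyclic event. It pictured the nitrogen reaching for the end carbon of the alkene while a hydroxyl hydrogen would be handed across to the inner carbon.

What do the drawn structures demand? N3-C6 forms, and with it a five-membered ring closes. C1-H7 forms. O7-H7 breaks. In the product N3 carries a formal positive charge and O7 a formal negative one, and the second hydroxyl group on nitrogen stays as it was.

How high should the climb be? The forecaster reasoned that two new sigma bonds would be made at the cost of a pi bond and an oxygen-hydrogen bond only. It reasoned that the open chain would already be arranged for ring closure. From both thoughts it expected a barrier of middling height.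

Where should the hydrogen stand at the top? The forecaster expected the transfer to be about midway, with the old bond to oxygen stretched and the new bond to carbon still long. The forecaster judged that the energy released on ring formation would not push the transition state toward either end, and it guessed a central one.

Now the calculation, beginning with geometry. In the reactant the hydroxyl bond is an ordinary one, with O7-H7 at 0.97 Å at the reactant end of the path. The optimised saddle point has O7-H7 at 1.27 Å at the transition state. On this length, the forecast of 1.22 Å for O7-H7 came out 0.05 Å too short, which counts as a hit.

The other side of the hydrogen comes next. The same structure shows C1-H7 at 1.40 Å, against C1-H7 at 1.10 Å at the product end of the path. The blind forecast of 1.40 Å for C1-H7 at the transition state came out exactly right, which counts as a hit.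

The ring-closing contact is the third distance to ask about. Here the saddle point has N3-C6 at 2.16 Å, and the finished ring has N3-C6 at 1.51 Å at the product end of the path.

How far has each bond come? A convention is needed for that: the bond orders are of Wiberg's kind, in the IAO basis and the charges are IAO charges, at B3LYP-D3(BJ)/def2-SVP. By this count O7-H7 has made 50% of its change in bond order at the transition state, and C1-H7 has made 45% of its change in bond order. For the ring bond, N3-C6 has made 36% of its change in bond order. The alkene bond meanwhile shows a bond order of 1.42 for C1-C6. Over the whole set, on average the three forming and breaking bonds stand at 44% of their change in bond order. As to the place of the saddle point on the path, the blind forecast that the transition state would be central holds: the transition state is central.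

What remains is the energy. The convention for it: the level is ωB97M-V/def2-TZVP//B3LYP-D3(BJ)/def2-SVP in the gas phase and the energies are given in electronic energy, unless something else is named; a barrier is counted from the minimum at the reactant end of the path. The ring closure comes with a -11.9 kcal/mol reaction energy in electronic energy between the minima at the two ends of the path at ωB97M-V/def2-TZVP//B3LYP-D3(BJ)/def2-SVP in the gas phase. For the climb the calculation finds a barrier in electronic energy above the minimum at the reactant end of the path at ωB97M-V/def2-TZVP//B3LYP-D3(BJ)/def2-SVP in the gas phase that comes to 50.6 kcal/mol. Against that figure, the blind forecast of 22.0 kcal/mol for the barrier in electronic energy above the minimum at the reactant end of the path at ωB97M-V/def2-TZVP//B3LYP-D3(BJ)/def2-SVP in the gas phase came out 28.6 kcal/mol too low.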